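`CC(=O)O[C@H:3]1[CH2:7][C:2](c2ccccc2)=[N:5]1`

Which bonds change in this step, and how high is its barrier in the two calculations? An acetoxy group and a hydrogen sit on C3, and the acetoxy group is attached there through its ester oxygen. The other two neighbours of C3 are the ring nitrogen N5 and the methylene carbon C7, so C3 bears four different groups and is the stereocentre of the reactant. A phenyl group sits on C2, the imine carbon, which is joined to C7 by a single bond and to N5 by a double bond. C7 carries two hydrogens, and N5 carries no substituent. The reactant is a four-membered ring of three carbons and one nitrogen. C3 and C2 stand opposite each other in this ring, with C7 and N5 between them. The step as drawn is `CC(=O)O[C@H:3]1[CH2:7][C:2](c2ccccc2)=[N:5]1>>CC(=O)O/[CH:3]=[N:5]/[C:2](c1ccccc1)=[CH2:7]`. As drawn, from left to right, this step is a four-electron ring opening of a 1-azetine. The bond that breaks is C7-C3, which links the methylene carbon to the carbon bearing the acetoxy group. No bond forms between atoms that were apart in the reactant. C7-C2 rises to a double bond. N5-C3 rises to a double bond. C2-N5 drops to a single bond. Every bond of the ring changes in this step, while the carbonyl group of the acetoxy group and the phenyl ring stand outside the list of changing bonds. The product, `[CH2:7]=[C:2](/[N:5]=[CH:3]/OC(C)=O)c1ccccc1`, is an open chain with a terminal methylene at C7, and C3 is no stereocentre in it. Barriers from the reactant at its lowest located minimum, in electronic energy, in the gas phase, on geometries optimised at B3LYP-D3(BJ)/def2-SVP. Between B3LYP-D3(BJ)/def2-SVP and ωB97M-V/def2-TZVP this step's barrier moves by +3.1 kcal/mol: from 27.4 kcal/mol to 30.5 kcal/mol. Among the 328 steps of its class computed alike the median move is +3.7 kcal/mol; between +2.7 kcal/mol and +5.3 kcal/mol lie eight of ten: this step lies inside that span. Add the class's median to a barrier at B3LYP-D3(BJ)/def2-SVP: in eight of ten or more of these steps the sum lay within 1.6 kcal/mol of the barrier at ωB97M-V/def2-TZVP; on a next step of the class allow for as much. Tried on this step: 31.1 kcal/mol expected, 30.5 kcal/mol found at ωB97M-V/def2-TZVP: off by 0.6 kcal/mol, inside the allowance.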